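How far along its path does the saddle point of the step `CC(=O)[C:4]1=[CH:2][C@H:7](c2ccccc2)[N:6]=[N:8][CH2:3]1>>CC(=O)[C:4](/[CH:2]=[CH:7]/c1ccccc1)=[CH2:3].[N:6]#[N:8]` lie, and where does that place the step among the steps of its class?

An acetyl group sits on C4 and a phenyl group sits on C7. C2 stands between these two carbons and carries a single hydrogen. C7 carries one hydrogen beside the phenyl group, and it is a stereocentre as drawn. C3 is a methylene carbon with no further group, bonded to C4 on one side and to N8 on the other. N6 and N8 carry no substituent: each is bonded to the other and to one ring carbon. The reactant `CC(=O)[C:4]1=[CH:2][C@H:7](c2ccccc2)[N:6]=[N:8][CH2:3]1` is a six-membered ring of C4, C2, C7, N6, N8 and C3. It holds two double bonds, one between C4 and C2 and one between N6 and N8. The products are the open-chain diene `C=C(/C=C/c1ccccc1)C(C)=O` and dinitrogen `N#N`. As drawn, from left to right, this step is a retro-Diels-Alder loss of dinitrogen from a 3,6-dihydropyridazine to a diene.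

The account of the step starts from the bonds. Two bonds break, C7-N6 and C3-N8, and these are the two ring bonds that join carbon to nitrogen. The two nitrogen atoms leave the ring as one molecule, and N8-N6 rises to a triple bond. C2-C4 drops to a single bond. C7-C2 rises to a double bond, and C4-C3 rises to a double bond. No bond forms between atoms that were apart in the reactant: each of these four changes is a change of order between atoms already bonded. The chain of four carbons C3, C4, C2 and C7 stays whole and opens out into the diene. In the diene, C3 is a methylene end. C7 is the other end, carrying the phenyl group and one hydrogen, and it is no longer a stereocentre. The double bond between C7 and C2 is drawn with C4 and the phenyl group trans across it. The acetyl group stays on C4, now an inner carbon of the diene. The two carbons that lose their nitrogen differ as drawn: C7 carries a phenyl group and a hydrogen, and C3 carries two hydrogens.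

A bond's progress is the share made of its change in Wiberg bond order from end to end of the path; the energies, electronic, in the gas phase, at B3LYP-D3(BJ)/def2-SVP, count from the minimum at the reactant end of the path. 4.3 kcal/mol is the barrier, -37.1 kcal/mol the reaction energy. The saddle point has C7-N6 at 1.92 Å (bond order 0.53) and C3-N8 at 1.64 Å (bond order 0.75). The 274 steps of its class, computed alike, have a median of 38% for how far the two breaking bonds have come at the saddle point, and eight of ten lie between 35% and 41%; here it is 31% on the mean: this step lies under the lower end of that span. Up to a reaction energy of -31.5 kcal/mol, their median, these steps make up the more downhill half, with saddle points at a median of 38%; the other half at 39%: within a point of each other: in this class the two halves do not part; this step is of the more downhill half. Three classes, computed alike and ordered by their median reaction energies, each with that median and, behind it, the median of how far the bonds have come at its saddle points: this step's class, 274 steps: -31.5 kcal/mol, 38%; a transfer of two hydrogens from an amine borane to an imine, 36 steps: -19.1 kcal/mol, 38%; a Nazarov cyclisation, 34 steps: -2.8 kcal/mol, 45%. In this step's class the bonds have come within 3 points of the class's median in eight of ten or more of the steps: so much to allow for on a next step of the class.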